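`O=[S@:3](c1ccccc1F)[O:2][CH2:4][C:7](Cl)=[CH2:8]`

I start with the ring in which the bonds change: S3, O2, C4, C7 and C8, five reacting atoms. The step runs `O=[S@:3](c1ccccc1F)[O:2][CH2:4][C:7](Cl)=[CH2:8]>>O=[S:3](c1ccccc1F)([CH2:8][C:7](Cl)=[CH2:4])=[O:2]`.

The step drawn here, read from left to right, is a [2,3] rearrangement of an allyl sulfinate to an allyl sulfone.

Now I read the drawing. In the reactant, O2 links the sulfur S3 to the methylene carbon C4. C7 carries the chlorine and is double-bonded to C8. In the product, S3 holds C8 directly. C8-S3 is a new bond. C4-O2 breaks. C7-C4 rises to a double bond. C8-C7 drops to a single bond. O2-S3 rises to a double bond.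

So I know which bonds change. Three questions stay open. How high is the barrier? Which number carries that name once the kind of energy changes? From which minimum do I count?

I fix the convention now: unless something else is named, barriers are counted from the reactant at its lowest located minimum and given in electronic energy, in the gas phase, at ωB97M-V/def2-TZVP//B3LYP-D3(BJ)/def2-SVP.

Bare electronic energy comes first, and the step has a barrier of 40.2 kcal/mol at ωB97M-V/def2-TZVP//B3LYP-D3(BJ)/def2-SVP in the gas phase, in electronic energy, above the reactant at its lowest located minimum. Zero-point energy comes next, and I get a barrier of 38.9 kcal/mol at ωB97M-V/def2-TZVP//B3LYP-D3(BJ)/def2-SVP in the gas phase, in electronic energy with zero-point energy, above the reactant at its lowest located minimum. Enthalpy is the next kind, with a barrier of 38.6 kcal/mol at ωB97M-V/def2-TZVP//B3LYP-D3(BJ)/def2-SVP in the gas phase, in enthalpy, above the reactant at its lowest located minimum. Then comes free energy, and the harmonic treatment gives a barrier of 39.6 kcal/mol at ωB97M-V/def2-TZVP//B3LYP-D3(BJ)/def2-SVP in the gas phase, in free energy (harmonic, 1 atm), above the reactant at its lowest located minimum. With the low modes treated after Grimme, I have a barrier of 39.3 kcal/mol at ωB97M-V/def2-TZVP//B3LYP-D3(BJ)/def2-SVP in the gas phase, in free energy (low modes after Grimme, 1 atm), above the reactant at its lowest located minimum.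

One more choice remains. The standard state of a free energy for dissolved species is the fixed concentration to which each species is referred.

For the harmonic treatment, I now write a barrier of 39.6 kcal/mol at ωB97M-V/def2-TZVP//B3LYP-D3(BJ)/def2-SVP in the gas phase, in free energy (harmonic, 1 M), above the reactant at its lowest located minimum. For the Grimme treatment, I write a barrier of 39.3 kcal/mol at ωB97M-V/def2-TZVP//B3LYP-D3(BJ)/def2-SVP in the gas phase, in free energy (low modes after Grimme, 1 M), above the reactant at its lowest located minimum.

Next I turn to the zero of the count. So far I have used the reactant at its lowest located minimum. The path itself starts from a minimum of its own. From that starting point, I get a barrier of 37.4 kcal/mol at ωB97M-V/def2-TZVP//B3LYP-D3(BJ)/def2-SVP in the gas phase, in electronic energy, above the minimum at the reactant end of the path.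

Last, I look at where the step leads.

I find a 3.7 kcal/mol reaction energy at B3LYP-D3(BJ)/def2-SVP in the gas phase, in electronic energy, between the minima at the two ends of the path.

I end on a -9.3 kcal/mol reaction energy at ωB97M-V/def2-TZVP//B3LYP-D3(BJ)/def2-SVP in the gas phase, in electronic energy, between the minima at the two ends of the path.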